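Which bonds, named by their atom labels, have to be made and broken in `[CH2:4]=[CH2:5].NO[C:3](N)([OH:8])[CH3:1]>>NO[C:3](N)=[O:8].[CH3:4][CH2:5][CH3:1]`? What changes in this step is this: a carbon-carbon bond forms, a carbon-hydrogen bond forms, a carbon-carbon bond breaks, a hydrogen-oxygen bond breaks, a carbon-oxygen single bond becomes a double bond and a carbon-carbon double bond becomes a single bond; the class of this step holds steps that start from two molecules, taken from a public data set and computed anew, that share one pattern of such changes with it. Of a structure only the changing bonds, and which of them have an atom in common, decide on membership; 10 non-hydrogen atoms is the largest member's size.

What are the two molecules? One is ethene, with C4 and C5 joined by a double bond and each of them a methylene end. The other has one saturated carbon at its centre, C3, which bears four groups: the methyl group of C1, the hydroxyl group of O8 and H8, an amino group, and an aminooxy group, whose oxygen links C3 to a terminal nitrogen.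

Which atoms become partners? C5 takes the methyl carbon C1: C5-C1 forms and C1-C3 breaks. C4 takes the hydroxyl hydrogen H8: C4-H8 forms and H8-O8 breaks.

What happens between the atoms that were already bonded? C3-O8 rises to a double bond, and C5-C4 drops to a single bond.

What shape do the reacting atoms take at the saddle point? C4, H8, O8, C3, C1 and C5 form a ring of six atoms there.

What is new in the products? In one, C3 now bears O8 through a double bond, along with the amino and aminooxy groups, and O8 bears no hydrogen. The other is propane, with C5 as its central carbon, bonded to C1 and C4, and with H8 as the third hydrogen on C4.

In this class two molecules meet at the saddle point; its barriers here are measured from the separated molecules, at B3LYP-D3(BJ)/def2-SVP, on that level's own geometries and harmonic frequencies, each gas ideal at 1 atm, 298.15 K. A free energy of activation holds more than the electronic barrier: the changes in zero-point energy and thermal enthalpy, and the entropy change times minus the temperature. This step has an electronic barrier of 67.8 kcal/mol; in free energy it stands at 74.9 kcal/mol: a correction of +7.1 kcal/mol. The entropy term alone comes to +10.7 kcal/mol: at the saddle point two molecules move as one unit, and free motion has turned into vibration.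

Counted over 67 of the class's steps, the correction has a median of +9.3 kcal/mol; the middle four fifths reach from +7.6 kcal/mol to +10.8 kcal/mol; the step told here lies under that range. With 9.3 kcal/mol added, the electronic barrier met the barrier in free energy within 1.7 kcal/mol in at least four of five counted steps; the same serves for a further step of the class. On this step the rule predicts 77.1 kcal/mol, the calculation finds 74.9 kcal/mol, 2.2 kcal/mol away, outside the margin.

How often such an estimate holds was counted on some computed cases of the class; for further cases it may hold less often.

On the same geometries the more reliable ωB97M-V/def2-TZVP gives this step an electronic barrier of 79.7 kcal/mol.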